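`CC[C:9]1=[CH:1][CH:7]=[CH:4]C1.FC(F)[CH:3]=[O:8]`

Each member of this series pairs one aldehyde with one substituted diene held in a five-membered ring, and the position of every group can be read before any energy is considered. The aldehyde is `[O:8]=[CH:3]C(F)F`: its carbonyl carbon C3 carries a hydrogen and a difluoromethyl group, and its carbonyl oxygen O8 carries no further group. The dienes differ at one position, C9. The diene is `CC[C:9]1=[CH:1][CH:7]=[CH:4]C1` for the ethyl member, `CO[C:9]1=[CH:1][CH:7]=[CH:4]C1` for the methoxy member, `Cl[C:9]1=[CH:1][CH:7]=[CH:4]C1` for the chloro member and `C[C:9]1=[CH:1][CH:7]=[CH:4]C1` for the methyl member. In each ring the atoms C9, C1, C7 and C4 make up the diene, with one double bond between C9 and C1 and another between C7 and C4. A methylene carbon links C4 back to C9. C9 and C4 are thus the two termini of the diene: C9 bears the group that varies, and C4 bears a hydrogen.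

The reaction as drawn for the ethyl member is `CC[C:9]1=[CH:1][CH:7]=[CH:4]C1.FC(F)[CH:3]=[O:8]>>CC[C@@:9]12C[C@@H:4]([CH:7]=[CH:1]1)[C@H:3](C(F)F)[O:8]2`. Two bonds form in every member, C4-C3 and C9-O8. The carbonyl carbon joins the terminus that bears a hydrogen, and the carbonyl oxygen joins the terminus that bears the varied group. In the same step, C3-O8 drops to a single bond, C1-C9 drops to a single bond, C4-C7 drops to a single bond, and C7-C1 rises to a double bond. The reacting atoms C9, C1, C7, C4, C3 and O8 form a ring of six atoms at the transition state in all four members. The product of the ethyl member is `CC[C@:9]12[CH:1]=[CH:7][C@H:4](C1)[C@H:3](C(F)F)[O:8]2`, in which C9 is bonded to the ethyl group, to O8, to C1 and to the methylene carbon.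

The four groups can be sorted by the atom that attaches them to C9. The ethyl and methyl groups are joined through carbon, and they differ by one methylene unit. The methoxy group is joined through oxygen, and that oxygen carries a methyl group. The chloro group is a single chlorine atom on the ring. In every member the change thus sits directly on a reacting atom, the one that takes up O8, while the difluoromethyl group on C3 stays the same throughout.

From the structures alone one would expect the group on C9 to matter through what it does to the electrons of the diene. The forecaster reasoned that the fluorines made the aldehyde strongly electron-poor. It reasoned that the reaction depended on electron donation from the diene into the carbonyl group, and it expected that whatever raised the electron density of the diene would lower the barrier. The forecaster judged the methoxy group the strongest donor by far, and it expected that the methoxy member would have the lowest barrier. The forecaster thought that the methyl and ethyl groups were weak donors and nearly identical in electronic terms. The forecaster reasoned that the ethyl group was slightly larger at the carbon where the oxygen must bond, and it expected that the methyl member would lie a little below the ethyl member. The forecaster thought that chlorine withdrew electron density and lowered the ability of the diene to donate, and it expected that the chloro member would have the highest barrier.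

The discussion can now turn to energies. What follows is electronic energy at ωB97M-V/def2-TZVP on geometries from B3LYP-D3(BJ)/def2-SVP in the gas phase, with each barrier counted from the separated molecules, wherever nothing else is named. The members are compared by their exo transition states, and the endo ones are left out. The blind forecast that the barriers would rise in the order the methoxy member, the methyl member, the ethyl member and the chloro member holds as far as the calculation tells them apart: in rising order of the barrier in electronic energy above the separated molecules at ωB97M-V/def2-TZVP//B3LYP-D3(BJ)/def2-SVP in the gas phase: the methoxy member, 8.0 kcal/mol; the methyl member, 11.3 kcal/mol, and the ethyl member, 11.6 kcal/mol, about the same; the chloro member, 14.1 kcal/mol. The spread of the series comes to a range of 6.1 kcal/mol between the lowest and the highest value of the barrier in electronic energy above the separated molecules at ωB97M-V/def2-TZVP//B3LYP-D3(BJ)/def2-SVP in the gas phase in the series.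

Does the reaction energy go along with the barrier here? In rising order of the reaction energy in electronic energy between the separate, relaxed molecules of the two sides at ωB97M-V/def2-TZVP//B3LYP-D3(BJ)/def2-SVP in the gas phase: the ethyl member, -21.0 kcal/mol, and the methoxy member, -20.9 kcal/mol, and the methyl member, -20.8 kcal/mol, about the same; the chloro member, -18.9 kcal/mol.

The next quantity is geometric: the separation of the atoms that are bonding. The optimised saddle points hold these atoms at 1.96 Å for C4-C3 and 2.18 Å for C9-O8 at the transition state of the ethyl member and 1.94 Å for C4-C3 and 2.28 Å for C9-O8 at the transition state of the methoxy member. In the two remaining structures the same atoms stand at 1.91 Å for C4-C3 and 2.22 Å for C9-O8 at the transition state of the chloro member and 1.95 Å for C4-C3 and 2.19 Å for C9-O8 at the transition state of the methyl member.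

Distances can be set beside bond orders, and the bond orders are of Wiberg's kind, in the IAO basis, at B3LYP-D3(BJ)/def2-SVP. On average the two forming bonds stand at 40% of their change in bond order at the transition state of the ethyl member, and on average the two forming bonds stand at 37% of their change in bond order at the transition state of the methoxy member. For the remaining pair, on average the two forming bonds stand at 41% of their change in bond order at the transition state of the chloro member, and on average the two forming bonds stand at 41% of their change in bond order at the transition state of the methyl member. As for where each saddle point lies along its path, the transition state of the ethyl member is central, and the transition state of the methoxy member is early. Of the other two, the transition state of the chloro member is central, and the transition state of the methyl member is central.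

Which of the two new bonds has come further in each member, and how evenly do the two change? At the transition state of the ethyl member, C9-O8 is less advanced than C4-C3, with a synchronicity of 0.72 at the transition state of the ethyl member. Turning to the methoxy member, C4-C3 is further along than C9-O8 at the transition state of the methoxy member; its structure has a synchronicity of 0.58 at the transition state of the methoxy member. The chloro member shows a synchronicity of 0.66 at the transition state of the chloro member, and at the transition state of the chloro member, C4-C3 is further along than C9-O8. The methyl member has a synchronicity of 0.71 at the transition state of the methyl member, and C4-C3 is further along than C9-O8 at the transition state of the methyl member.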